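Take nothing on trust except what is drawn: `C[CH:6](C)[C:8](N)(ON)[OH:7]>>NO[C:8](N)=[O:7].C[CH2:6]C`, and beside it `C[C@H:3]([C:5]#N)[CH2:1][CH:12]=O>>C[CH:3]=[CH2:1].N#[C:5][CH:12]=O`. Call these the first reaction and the second reaction, in that order.

Four atoms of the first drawing are named here. C6 is the methine carbon of an isopropyl group: it bears two methyl groups, a hydrogen of its own and a bond to C8. C8 is a saturated carbon with four neighbours: C6, the nitrogen of an amino group, the oxygen of an aminooxy group, and O7. O7 is the oxygen of the hydroxyl group on C8, and H7 is the hydrogen of that hydroxyl group.

Now check the far side of the arrow, atom by atom. The former H7 stands on C6, and the isopropyl group has become propane. C8 keeps its amino group and its aminooxy group, and O7 is now a carbonyl oxygen on C8. Every heavy atom of the reactant turns up again, and none has been added. Four bonds change in the same step: C6-H7 forms, H7-O7 breaks, C6-C8 breaks, and C8-O7 rises to a double bond. H7 travels from oxygen to carbon, and the carbon it reaches is C6, the very atom whose bond to C8 breaks. At the transition state the reacting atoms form a ring of four atoms: C6, H7, O7 and C8.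

The second drawing also has four named atoms. C3 is a methine carbon with a drawn configuration: it bears a methyl group, a hydrogen, the cyano group and C1. C5 is the carbon of the cyano group, triple-bonded to its nitrogen. C1 is a methylene carbon between C3 and C12. C12 is the aldehyde carbon, with its carbonyl oxygen and its hydrogen.

The same audit applies here. The far side of the arrow shows propene, with C3 and C1 as its double-bonded pair, and a compound in which the cyano group stands directly on the aldehyde carbon C12. Again four bonds change in the same step: C12-C5 forms, C3-C5 breaks, C1-C12 breaks, and C3-C1 rises to a double bond. The cyano group travels whole, its nitrogen still on C5. The carbonyl oxygen stays on C12, and the methyl group on C3 becomes the methyl group of propene. C3 ends in a double bond, and its drawn configuration is gone. At the transition state the reacting atoms again form a ring of four atoms: C12, C5, C3 and C1.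

The bookkeeping of the two drawings is alike: in each, one bond forms, two bonds break and one bond rises to a double bond. Each also yields a three-carbon hydrocarbon, propane in the first reaction and propene in the second. The differences are just as plain. The atom that travels is a hydrogen in the first reaction and a carbon in the second. The new double bond joins carbon to oxygen in the first reaction and carbon to carbon in the second. The groups differ throughout too: amino, aminooxy and hydroxyl on one side, cyano and aldehyde on the other.

Laid side by side, one or more of the bonds that form or break in the first reaction end at a hydrogen atom, in the second reaction none does; both start from one molecule and end as more than one; the two are paired because their electronic barriers lie within 5.0 kcal/mol, their heavy atoms within three, they share no molecule and are not of one class.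

Back to the drawings, and to the hydrogens in them. The reactant of the first reaction bears hydrogens on its two methyl groups, on C6, on both nitrogens and on O7, and H7 alone among them travels. The reactant of the second reaction bears them on its methyl group, on C3, on C1 and on C12, and each of them stays on the carbon that bears it.

All barriers here stand at ωB97M-V/def2-TZVP on geometries from B3LYP-D3(BJ)/def2-SVP in the gas phase; each barrier is counted from the minimum at the reactant end of the path. A frequency calculation at B3LYP-D3(BJ)/def2-SVP gives the zero-point and thermal terms; the temperature is 298.15 K.

For the first reaction, in kcal/mol: 75.1 in electronic energy, 70.0 with zero-point energy, 70.2 as an enthalpy, 69.2 as a free energy (harmonic, 1 atm), 69.4 as a free energy (low modes after Grimme, 1 M).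

From electronic energy to free energy, the second reaction's barrier in kcal/mol reads 79.7 (electronic energy), 77.0 (zero-point energy added), 77.0 (enthalpy), 77.3 (free energy, harmonic, 1 atm), 77.3 (free energy, low modes after Grimme, 1 M).

From 1 atm to 1 M neither free-energy barrier moves: in each reaction one species becomes one saddle point. Apart from the standard state, the last step moves the first reaction's barrier by about +0.3 and the second's by about 0.0 kcal/mol: the low modes' treatment after Grimme.

The second reaction's barrier is the higher in both: by 4.6 kcal/mol in electronic energy and by 7.9 kcal/mol in free energy (low modes after Grimme, 1 M), a gap wider by 3.3 kcal/mol. Step by step, the first reaction's barrier less the second's changes by -2.4 with zero-point energy, by +0.2 on the way to enthalpy, by -1.3 on the way to free energy and by +0.2 kcal/mol in the last step; a plus raises the first reaction's barrier against the second's. Of the four steps zero-point energy moves the gap most; that step leads in 81 of every 100 pairs of this kind (a hydrogen at the changing bonds in one reaction alone; both from one molecule to more than one) chosen as this one is, computed alike, in which one step leads at all. With zero-point energy the first reaction's barrier changes by -5.1 and the second reaction's by -2.7 kcal/mol: the lower step is the first reaction's.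

H7-O7 is the bond of the hydroxyl group on C8 in the reactant as drawn.

Counted off the drawings, the first reaction has twelve bonds to hydrogen at its start and the second seven. The first reaction has twelve modes above 2,500 cm-1 in the reactant and eleven at the saddle point; the second has seven and seven; in both the first count equals the number of bonds to hydrogen atoms; the first reaction has one such mode fewer at its saddle point and one bond to hydrogen that breaks, H7-O7; the second reaction has none fewer and none that breaks. The first reaction's zero-point step has -5.8 from the modes above 2,500 cm-1 and +0.7 kcal/mol from all other modes together, the second's +0.4 and -3.1 kcal/mol: the part of the modes above 2,500 cm-1 is the lower in the first reaction. As in 82 of 100 pairs of this kind, the reaction with a hydrogen among the atoms whose bonds form or break has the lower zero-point step; this share is counted over all pairs of the kind, and asks only which zero-point step is the lower. Stretches of bonds to hydrogen make up the modes above 2,500 cm-1; the first reaction's saddle point has one such stretch fewer than the reactant, that of the bond to hydrogen that breaks, and that stretch's zero-point energy comes off the barrier; all other modes together close again 3.8 kcal/mol of the gap of 6.2 kcal/mol that the modes above 2,500 cm-1 put between the two zero-point steps.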